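For the step `Fc1ccc([C:5]2=[C:4](Cl)[C:6](=[O:9])[C:8](=[O:7])[O:10]2)cc1>>[O+:7]#[C-:8].Fc1ccc([C:5](=[O:10])[C:4](Cl)=[C:6]=[O:9])cc1`, how high is the barrier, what is the reaction energy, and how far do these two numbers differ from one level of theory to the next?

Two bonds have to break, O10-C8 and C8-C6, and no pair of atoms that is unbonded in the reactant becomes bonded. Both of these bonds end at C8, so C8 leaves the five-membered ring and takes O7 with it. Three further changes in that ring can be read off the drawing: O10-C5 rises to a double bond, C6-C4 rises to a double bond, and C4-C5 drops to a single bond. In the departing molecule, C8-O7 rises to a triple bond. What remains is a chain running from O10 through C5, C4 and C6 to O9, with the chlorine still on C4 and the fluorophenyl group still on C5. As drawn, from left to right, this step is a loss of carbon monoxide from a furan-2,3-dione to an alpha-oxoketene.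

The saddle point and the minima on both sides were optimised at B3LYP-D3(BJ)/def2-SVP, the geometry's own level. Every other level named below is a single point on those structures. Two questions are open. How high does the saddle point lie, and where do the products lie? How large is the shift in the barrier at each other level?

What follows is electronic energy at B3LYP-D3(BJ)/def2-SVP in the gas phase wherever nothing else is named, with each barrier counted from the reactant at its lowest located minimum. The geometry's own level yields a barrier of 35.4 kcal/mol in electronic energy above the reactant at its lowest located minimum at B3LYP-D3(BJ)/def2-SVP in the gas phase. The whole step carries a reaction energy of 29.0 kcal/mol in electronic energy between the separate, relaxed molecules of the two sides at B3LYP-D3(BJ)/def2-SVP in the gas phase.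

The first variation keeps the basis set and removes the dispersion term. The calculation there has a barrier of 35.9 kcal/mol in electronic energy above the reactant at its lowest located minimum at B3LYP/def2-SVP//B3LYP-D3(BJ)/def2-SVP in the gas phase. For the step as a whole there is a reaction energy of 25.9 kcal/mol in electronic energy between the separate, relaxed molecules of the two sides at B3LYP/def2-SVP//B3LYP-D3(BJ)/def2-SVP in the gas phase. What does the dispersion term do to the barrier? At B3LYP-D3(BJ)/def2-SVP, in electronic energy, the D3(BJ) dispersion term moves the barrier, counted from the reactant at its lowest located minimum, by 0.6 kcal/mol, which counts as about the same.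

Now the basis set is varied, with the dispersion term kept. Single points there yield a barrier of 34.2 kcal/mol in electronic energy above the reactant at its lowest located minimum at B3LYP-D3(BJ)/6-31G(d)//B3LYP-D3(BJ)/def2-SVP in the gas phase. The two sides of the step are separated by a reaction energy of 29.1 kcal/mol in electronic energy between the separate, relaxed molecules of the two sides at B3LYP-D3(BJ)/6-31G(d)//B3LYP-D3(BJ)/def2-SVP in the gas phase. In electronic energy in the gas phase, the change from B3LYP-D3(BJ)/def2-SVP to B3LYP-D3(BJ)/6-31G(d)//B3LYP-D3(BJ)/def2-SVP lowers the barrier, counted from the reactant at its lowest located minimum, by 1.2 kcal/mol.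

Next the dispersion term is taken away at that basis set. The structures now carry a barrier of 34.8 kcal/mol in electronic energy above the reactant at its lowest located minimum at B3LYP/6-31G(d)//B3LYP-D3(BJ)/def2-SVP in the gas phase. The step comes with a reaction energy of 26.0 kcal/mol in electronic energy between the separate, relaxed molecules of the two sides at B3LYP/6-31G(d)//B3LYP-D3(BJ)/def2-SVP in the gas phase. In electronic energy in the gas phase, the change from B3LYP-D3(BJ)/def2-SVP to B3LYP/6-31G(d)//B3LYP-D3(BJ)/def2-SVP moves the barrier, counted from the reactant at its lowest located minimum, by 0.6 kcal/mol, which counts as about the same.

Two levels with other functionals remain. The first is M06-2X/def2-TZVP, which yields a barrier of 34.7 kcal/mol in electronic energy above the reactant at its lowest located minimum at M06-2X/def2-TZVP//B3LYP-D3(BJ)/def2-SVP in the gas phase. For the step as a whole it has a reaction energy of 21.8 kcal/mol in electronic energy between the separate, relaxed molecules of the two sides at M06-2X/def2-TZVP//B3LYP-D3(BJ)/def2-SVP in the gas phase. In electronic energy in the gas phase, the change from B3LYP-D3(BJ)/def2-SVP to M06-2X/def2-TZVP//B3LYP-D3(BJ)/def2-SVP moves the barrier, counted from the reactant at its lowest located minimum, by 0.6 kcal/mol, which counts as about the same.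

The second is ωB97X-D/def2-TZVP, which yields a barrier of 35.8 kcal/mol in electronic energy above the reactant at its lowest located minimum at ωB97X-D/def2-TZVP//B3LYP-D3(BJ)/def2-SVP in the gas phase. The two sides of the step stand apart by a reaction energy of 22.9 kcal/mol in electronic energy between the separate, relaxed molecules of the two sides at ωB97X-D/def2-TZVP//B3LYP-D3(BJ)/def2-SVP in the gas phase. In electronic energy in the gas phase, the change from B3LYP-D3(BJ)/def2-SVP to ωB97X-D/def2-TZVP//B3LYP-D3(BJ)/def2-SVP moves the barrier, counted from the reactant at its lowest located minimum, by 0.5 kcal/mol, which counts as about the same.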